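`C[C@@:1]12CC[C@@H:6]([CH:2]=[N:7]1)[N:3]=[N:9]2>>C[C:1]1=[N:7][CH:2]=[CH:6]CC1.[N:3]#[N:9]`

`C[C@@:1]12C[C@@H]([N+](=O)[O-])[C@@H:6]([CH:2]=[N:7]1)[N:3]=[N:9]2>>C[C:1]1=[N:7][CH:2]=[CH:6][C@H]([N+](=O)[O-])C1.[N:3]#[N:9]`

The two reactions drawn here belong to one class: read from left to right, each is a retro-Diels-Alder loss of dinitrogen from the bridged adduct of an azine and an alkene or allene.

A single substituent separates the two drawings: on the ring carbon bonded to C6, the hydrogen member has a hydrogen where the nitro member has a nitro group. That carbon is no reacting atom itself; it stands next to C6, an atom with a bond that breaks. Each starting molecule is a bridged cage with C1 and C6 as its bridgeheads, and three bridges of two atoms each join them. One bridge is N9 and N3, double-bonded to each other; one is N7 and C2, also double-bonded; one is a pair of carbons, and the carbon of this pair bonded to C1 is a methylene in both members. C1 also carries a methyl group. Two bonds break, C1-N9 and N3-C6, and none forms. N3 and N9 leave as dinitrogen, with a triple bond between them. In the ring that stays, C1-N7 rises to a double bond, C2-N7 drops to a single bond and C6-C2 rises to a double bond. That second product is a six-membered ring of five carbons and N7, with the methyl group still on C1. In the nitro member, the nitro group stays on its carbon beside C6.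

A barrier means, for both members, the height above the reactant at its lowest located minimum; no structure is optimised anew in the solvent model: the geometries are the gas-phase ones; gaps of 1.0 kcal/mol or less are left uncalled; the kind of energy and the level stay the same throughout: electronic energy, at B3LYP-D3(BJ)/def2-SVP.

For the hydrogen member the barrier in the gas phase is 7.1 kcal/mol, for the nitro member it is 5.9 kcal/mol: the nitro member has the lower barrier, by 1.2 kcal/mol.

The hydrogen member's barrier stands at 8.1 kcal/mol and the nitro member's at 6.8 kcal/mol in a conductor-like polarizable continuum model of toluene; the nitro member's is the lower by 1.3 kcal/mol.

Going from the gas phase to the conductor-like model of toluene, the barrier of the hydrogen member moves by +1.0 kcal/mol, that of the nitro member by +0.9 kcal/mol; taken as the nitro member's barrier less the hydrogen member's, the gap is -1.2 kcal/mol in the gas phase and -1.3 kcal/mol in the conductor-like model of toluene, a move of 0.1 kcal/mol.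

With 416 pairs of 385 reactions of this class counted, by size, the median move is 1.0 kcal/mol for a barrier and 0.1 kcal/mol for a gap, and eight gaps of ten move by 0.2 kcal/mol or less; 71 of the pairs have a gap that is called in the gas phase: in the conductor-like model of toluene the order is kept in 58 of these, turned round in none and too close to call in 13; this pair is among those counted.

If a further pair of this class is in question, the gap in the gas phase carries over to the conductor-like model of toluene as it is, within 0.2 kcal/mol in eight cases of ten; the barriers themselves move at least twice as far: 1.0 kcal/mol in the median against 0.1 kcal/mol; the 0.2 kcal/mol comes from the spread of the gaps' moves and says nothing of the error of the continuum model.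

This pair's gap moves by 0.1 kcal/mol, within the allowance of 0.2 kcal/mol; the order of the two holds, with the nitro member the lower in the gas phase as in the conductor-like model of toluene.

How often such an estimate holds was counted on some computed cases of the class; for further cases it may hold less often.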